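`C[C:3](C)=[S+:1][O-:2].O=[N+]([O-])c1cccc([C:8]#[CH:6])c1>>C[C:3]1(C)[S:1][O:2][C:8](c2cccc([N+](=O)[O-])c2)=[CH:6]1`

`C[C:3](C)=[S+:1][O-:2].C[C:8]#[CH:6]>>C[C:3]1(C)[S:1][O:2][C:8](C)=[CH:6]1`

As drawn, from left to right, either reaction is a 1,3-dipolar cycloaddition of a sulfine (a thiocarbonyl oxide) to an alkyne.

Common to the 3-nitrophenyl member and the methyl member is the sulfine: C3 bears two methyl groups and is double-bonded to S1, and S1 is bonded to O2, with a formal positive charge on S1 and a formal negative charge on O2. Common as well is the alkyne unit, a triple bond C6-C8 in which C6 carries a hydrogen atom and C8 carries the one group that differs. In both reactions two new bonds form, C3-C6 and O2-C8, and no bond breaks as drawn. C3-S1 drops to a single bond, and C6-C8 drops to a double bond. The group that is changed stands directly on C8, one of the two alkyne carbons that receive a new bond. In the 3-nitrophenyl member it is a benzene ring joined to C8 through one ring carbon, with a nitro group at the meta position of that ring. In the methyl member it is a methyl group, and the alkyne is propyne. Each product is a neutral five-membered ring of C3, S1, O2, C8 and C6, in which C3 retains its two methyl groups, C6 its hydrogen atom and C8 the group of its member.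

No structure is optimised anew for either level: the geometries are those of B3LYP-D3(BJ)/def2-SVP; the numbers compared are electronic energies in the gas phase; a gap is called only where it is larger than 1.0 kcal/mol; a barrier means, for both members, the height above the separated molecules. At B3LYP-D3(BJ)/def2-SVP, the 3-nitrophenyl member has a barrier of 12.4 kcal/mol and the methyl member one of 14.2 kcal/mol: the 3-nitrophenyl member has the lower one, by 1.8 kcal/mol. The 3-nitrophenyl member's barrier stands at 23.0 kcal/mol and the methyl member's at 23.6 kcal/mol at ωB97M-V/def2-TZVP; the gap, 0.6 kcal/mol, is too close to call. Set against B3LYP-D3(BJ)/def2-SVP, ωB97M-V/def2-TZVP moves the 3-nitrophenyl member's barrier by +10.6 kcal/mol and the methyl member's by +9.4 kcal/mol: the gap (the methyl member's barrier less the 3-nitrophenyl member's) goes from +1.8 kcal/mol to +0.6 kcal/mol and so moves by 1.2 kcal/mol. With 562 pairs of 457 reactions of this class counted, barriers move by 10.3 kcal/mol in the median, gaps by 0.5 kcal/mol, each taken without its sign; in eight of ten pairs the gap moves by 1.1 kcal/mol at most; counted over the 276 pairs whose gap is called at B3LYP-D3(BJ)/def2-SVP: the same order at ωB97M-V/def2-TZVP in 214, the other order in none, too close to call in 62; the count holds this pair too. Where a further pair of the class comes in, the gap at B3LYP-D3(BJ)/def2-SVP carries over to ωB97M-V/def2-TZVP as it is, within 1.1 kcal/mol in eight cases of ten; a barrier by itself moves by 10.3 kcal/mol in the median, at least twice as far as a gap (0.5 kcal/mol); the 1.1 kcal/mol comes from the spread of the gaps' moves and holds nothing of the error of either level. Worked on this pair: a move of 1.2 kcal/mol, beyond the 1.1 kcal/mol that eight of ten keep; the pair's order, called at B3LYP-D3(BJ)/def2-SVP, comes too close to call at ωB97M-V/def2-TZVP.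

How often such an estimate holds was counted on some computed cases of the class; for further cases it may hold less often.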